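`O=C1CCC[CH2:4][C@H:7]1[O:6][CH:3]=[O:5]`

The question is which bonds change in this step, and what barrier the step has. A formate group sits on C7, joined to the ring through O6; C7 also carries one hydrogen and stands next to the ketone carbon. On the other side of C7 lies C4, a ring methylene group, and H4 is one of its two hydrogens. The step as drawn is `O=C1CCC[CH2:4][C@H:7]1[O:6][CH:3]=[O:5]>>[OH:5][CH:3]=[O:6].O=C1CCC[CH:4]=[CH:7]1`. The step drawn here, read from left to right, is an ester pyrolysis (syn elimination of an acid from a carboxylic or carbonic ester).

The reactant `[O:5]=[CH:3][O:6][C@@H:7]1[CH2:4]CCCC1=O` is a cyclohexanone, a ring of six carbons with the ketone carbon as one member, and three methylene groups link C4 to that ketone carbon. C7 is the one stereocentre as drawn. Three atoms of the formate group react: O6, the ester oxygen; C3, the formyl carbon, which bears its own hydrogen; and O5, the carbonyl oxygen, double-bonded to C3. The products are formic acid `O=CO` and the enone `O=C1C=CCCC1`.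

Two bonds break: H4-C4 and C7-O6. One bond forms: H4-O5, so H4 passes from the ring carbon C4 to the carbonyl oxygen of the formate group. Within that group, O6-C3 rises to a double bond and C3-O5 drops to a single bond. In the ring, C4-C7 rises to a double bond. At the saddle point the reacting atoms H4, C4, C7, O6, C3 and O5 form a ring of six atoms.

In the enone, C4 and C7 each bear one hydrogen, the new double bond stands next to the untouched ketone, and C7 is no longer a stereocentre. In the acid, O5 bears the former H4.

Counted from the reactant at its lowest located minimum: electronic energies, gas phase, geometries from B3LYP-D3(BJ)/def2-SVP throughout. -2.9 kcal/mol: by so much this step's barrier moves from M06-2X/def2-TZVP, 57.1 kcal/mol, to ωB97M-V/def2-TZVP, 54.2 kcal/mol. Among the 95 steps of its class computed alike the median move is -2.4 kcal/mol; between -2.8 kcal/mol and -1.7 kcal/mol lie eight of ten: this step lies under the lower end of that span. For a next step of this class computed alike: add the class's median to the barrier at M06-2X/def2-TZVP and allow for 0.7 kcal/mol: in eight of ten or more of these steps the sum lay that near the barrier at ωB97M-V/def2-TZVP. This step's own sum, 54.7 kcal/mol, misses its barrier at ωB97M-V/def2-TZVP by 0.5 kcal/mol: within the allowance; the allowance is the longer of the span's two sides, so a step beyond the span's nearer end can still lie within the allowance; with nothing added the two barriers lie 2.9 kcal/mol apart; this step is one of the 95 steps counted.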